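Which end of the azide goes to which carbon of the alkene? We write the two molecules on the board, the azide `C[N:8]=[N+:4]=[N-:1]` and the alkene `CC(C)/[CH:2]=[CH:7]/C`, and we read them slowly. In the azide, N8 carries the methyl group, N4 stands in the middle and N1 is the bare terminal nitrogen. In the alkene, C2 carries the isopropyl group, C7 carries a methyl group, and each of these two carbons also has one hydrogen.

We can join these atoms in two ways. On path 2, N8 bonds to C2 and N1 bonds to C7: `C[N:8]=[N+:4]=[N-:1].CC(C)/[CH:2]=[CH:7]/C>>CC(C)[C@H:2]1[N:8](C)[N:4]=[N:1][C@@H:7]1C`. On path 1 the pairing is crossed, with N8 bonding to C7 and N1 bonding to C2: `C[N:8]=[N+:4]=[N-:1].CC(C)/[CH:2]=[CH:7]/C>>CC(C)[C@H:2]1[N:1]=[N:4][N:8](C)[C@@H:7]1C`. Each path forms two bonds, and each drawn product carries a ring of five atoms: N8, N4, N1 and the two alkene carbons. Every atom of the two molecules stays in the product. On either path C2-C7 drops to a single bond, and N8-N4 drops to a single bond too. The drawings differ in one thing only: the nitrogen with the methyl group ends up beside the isopropyl-bearing carbon on path 2 and beside the methyl-bearing carbon on path 1.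

So three questions go on the board. What are the distances across the new bonds at each saddle point? How high does each saddle point stand? And what, if anything, tells the two transition states apart?

We take path 2 to begin with. At its transition state the reacting atoms form a ring of five atoms, and the two distances we want lie across the new bonds. In the optimised structure, N8-C2 at the transition state of path 2, 2.18 Å, and N1-C7, 2.15 Å, are about the same. Path 1 has a ring of five reacting atoms as well, with the crossed pairing. For this saddle point, N8-C7 at the transition state of path 1, 2.17 Å, and N1-C2, 2.18 Å, are about the same.

Now the heights, and one convention goes on the board: what follows is electronic energy at ωB97M-V/def2-TZVP on geometries from B3LYP-D3(BJ)/def2-SVP in the gas phase, with each barrier counted from the separated molecules, wherever nothing else is named. Setting the two paths side by side, the barrier in electronic energy above the separated molecules at ωB97M-V/def2-TZVP//B3LYP-D3(BJ)/def2-SVP in the gas phase on path 2, 20.7 kcal/mol, and that on path 1, 21.4 kcal/mol, are about the same. Written as a gap, the barrier in electronic energy above the separated molecules at ωB97M-V/def2-TZVP//B3LYP-D3(BJ)/def2-SVP in the gas phase of path 1 and that of path 2 lie 0.7 kcal/mol apart, which counts as about the same. For the fork as a whole, path 2 and path 1 lie too close to name a winner.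

That leaves the transition states themselves, and we need one definition for them: by bond order is meant the Wiberg bond order in the IAO basis, at B3LYP-D3(BJ)/def2-SVP. Where on the way from the molecules to the ring do the saddle points stand? In the calculation, the transition state is early in both paths. And how do the forming bonds compare between the paths? Here the two paths are about the same in the mean share of their change in bond order that the two forming bonds have made and the synchronicity, all at the transition state. What differs between the paths is the pairing we began with: C2 takes N8 on path 2 and N1 on path 1.

Now we walk to the other end of each path, the two ring products. For these, the reaction energy in electronic energy between the separate, relaxed molecules of the two sides at ωB97M-V/def2-TZVP//B3LYP-D3(BJ)/def2-SVP in the gas phase on path 2, -33.2 kcal/mol, and that on path 1, -33.6 kcal/mol, are about the same. We close with the barriers once more, as the geometry calculation itself has them: the barrier in electronic energy above the separated molecules at B3LYP-D3(BJ)/def2-SVP in the gas phase on path 2, 14.3 kcal/mol, and that on path 1, 14.9 kcal/mol, are about the same.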